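Reaction as drawn: `Br[C:2]#[N+:1][O-:4].COC[C:9](C(F)F)=[O:8]>>COC[C@@:9]1(C(F)F)[O:4][N:1]=[C:2](Br)[O:8]1`. As drawn, from left to right, this step is a 1,3-dipolar cycloaddition of a nitrile oxide to a carbonyl group. Bromine sits directly on C2 of the nitrile oxide `[O-:4][N+:1]#[C:2]Br`; C2 is triple-bonded to N1, and N1 carries O4. In the drawing N1 has the formal plus charge and O4 the formal minus. The other molecule, `COC[C:9](=[O:8])C(F)F`, is a ketone: C9 is the carbonyl carbon, double-bonded to O8, and it bears a difluoromethyl group and a methoxymethyl group. Two bonds form: C2-O8 joins the carbon end of the nitrile oxide to the carbonyl oxygen, and O4-C9 joins its oxygen end to the carbonyl carbon. O8-C9 drops to a single bond. C2-N1 is drawn as a double bond in the product `COC[C@@:9]1(C(F)F)[O:4][N:1]=[C:2](Br)[O:8]1`, and neither formal charge is left there. That product has a five-membered ring, running C9, O4, N1, C2, O8. Note for later: C9 is a stereocentre in the product, drawn with one configuration, and carries O4, O8 and the two side groups. Every barrier here is an electronic energy at B3LYP-D3(BJ)/def2-SVP; the structures are the gas-phase ones throughout, and a solvent model is laid on them in single-point calculations; every barrier is taken from the separated molecules. This step's barrier is 6.2 kcal/mol in the gas phase and 8.7 kcal/mol in a conductor-like polarizable continuum model of acetonitrile, a shift of +2.5 kcal/mol with the change of medium. Taking the 72 counted steps of the class together, a median shift of +2.8 kcal/mol is found, and a span of +2.3 kcal/mol to +3.5 kcal/mol for eight of ten; this step is one of the counted; it lies within that span. Where a further step of this class comes in, the barrier in the conductor-like model of acetonitrile is estimated as the one in the gas phase plus 2.8 kcal/mol; that estimate has a margin of 0.7 kcal/mol, the farthest that the span runs from its median; the margin speaks of the shift alone and leaves open whether the continuum model is right. Carried out on this step, the rule gives 6.2 kcal/mol plus 2.8 kcal/mol, that is 9.0 kcal/mol; computed in the conductor-like model of acetonitrile, the barrier is 8.7 kcal/mol; the two lie 0.3 kcal/mol apart, inside the margin; with nothing added the gap would be 2.5 kcal/mol.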